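The step as drawn is `CC(=O)O/[CH:8]=[CH:6]/[CH:7]=[CH2:5].CO/[CH:3]=[CH:1]/C#N>>CO[C@H:3]1[C@H:8](OC(C)=O)[CH:6]=[CH:7][CH2:5][C@@H:1]1C#N`. Which groups sit on the reacting atoms? On the first molecule, C8 carries the acetoxy group through its oxygen, and C5 is a methylene end. C6 and C7 are the two inner carbons, each with one hydrogen. On the second molecule, C3 carries the methoxy group and C1 carries the cyano group.

Which bonds must change? C5-C1 forms and C8-C3 forms, so a six-membered carbon ring closes in the drawn product. C7-C6 rises to a double bond, while C5-C7, C6-C8 and C1-C3 each drop to a single bond. As drawn, from left to right, this step is a Diels-Alder reaction.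

Where do the structures of the path come from? The saddle point and the minima on both sides were optimised at B3LYP-D3(BJ)/def2-SVP, and every other level here is a single point on those geometries. At the saddle point the reacting atoms form a ring of six atoms, and the shape is endo, with the cyano group as the reference group. The level is B3LYP-D3(BJ)/def2-SVP in the gas phase, the energies are given in electronic energy and a barrier is counted from the separated molecules, unless something else is named.

What does a change of level do to the barrier of this one saddle point, and in which direction does each shift go? Begin with the functional of the geometry itself, on another basis set: in electronic energy in the gas phase, the change from B3LYP-D3(BJ)/def2-SVP to B3LYP-D3(BJ)/def2-TZVP//B3LYP-D3(BJ)/def2-SVP raises the barrier, counted from the separated molecules, by 5.0 kcal/mol.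

A second functional comes with two basis sets. For the first of these, in electronic energy in the gas phase, the change from B3LYP-D3(BJ)/def2-SVP to M06-2X/6-31G(d)//B3LYP-D3(BJ)/def2-SVP raises the barrier, counted from the separated molecules, by 1.6 kcal/mol. For the second, in electronic energy in the gas phase, the change from B3LYP-D3(BJ)/def2-SVP to M06-2X/6-311+G(d,p)//B3LYP-D3(BJ)/def2-SVP raises the barrier, counted from the separated molecules, by 3.4 kcal/mol.

Two further functionals remain, each with a basis set of its own. Take the one that shares its basis set with the previous level: in electronic energy in the gas phase, the change from B3LYP-D3(BJ)/def2-SVP to ωB97X-D/6-311+G(d,p)//B3LYP-D3(BJ)/def2-SVP raises the barrier, counted from the separated molecules, by 6.4 kcal/mol. For the last one, in electronic energy in the gas phase, the change from B3LYP-D3(BJ)/def2-SVP to ωB97M-V/def2-TZVP//B3LYP-D3(BJ)/def2-SVP raises the barrier, counted from the separated molecules, by 6.6 kcal/mol.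

How high is the barrier itself at each of these levels? The calculation gives a 19.0 kcal/mol barrier at B3LYP-D3(BJ)/def2-SVP in the gas phase, in electronic energy, above the separated molecules. Next in the same order stands a 24.0 kcal/mol barrier at B3LYP-D3(BJ)/def2-TZVP//B3LYP-D3(BJ)/def2-SVP in the gas phase, in electronic energy, above the separated molecules. After it stands a 20.6 kcal/mol barrier at M06-2X/6-31G(d)//B3LYP-D3(BJ)/def2-SVP in the gas phase, in electronic energy, above the separated molecules. Beside that stands a 22.4 kcal/mol barrier at M06-2X/6-311+G(d,p)//B3LYP-D3(BJ)/def2-SVP in the gas phase, in electronic energy, above the separated molecules. Then comes a 25.4 kcal/mol barrier at ωB97X-D/6-311+G(d,p)//B3LYP-D3(BJ)/def2-SVP in the gas phase, in electronic energy, above the separated molecules. The sequence closes with a 25.6 kcal/mol barrier at ωB97M-V/def2-TZVP//B3LYP-D3(BJ)/def2-SVP in the gas phase, in electronic energy, above the separated molecules.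

And what energy separates the two ends of the step? The same order of levels opens with a reaction energy of -36.9 kcal/mol at B3LYP-D3(BJ)/def2-SVP in the gas phase, in electronic energy, between the separate, relaxed molecules of the two sides, and then a reaction energy of -29.6 kcal/mol at B3LYP-D3(BJ)/def2-TZVP//B3LYP-D3(BJ)/def2-SVP in the gas phase, in electronic energy, between the separate, relaxed molecules of the two sides. Next come a reaction energy of -44.0 kcal/mol at M06-2X/6-31G(d)//B3LYP-D3(BJ)/def2-SVP in the gas phase, in electronic energy, between the separate, relaxed molecules of the two sides, and then a reaction energy of -40.6 kcal/mol at M06-2X/6-311+G(d,p)//B3LYP-D3(BJ)/def2-SVP in the gas phase, in electronic energy, between the separate, relaxed molecules of the two sides. Closing the sequence are a reaction energy of -40.4 kcal/mol at ωB97X-D/6-311+G(d,p)//B3LYP-D3(BJ)/def2-SVP in the gas phase, in electronic energy, between the separate, relaxed molecules of the two sides, and then a reaction energy of -40.8 kcal/mol at ωB97M-V/def2-TZVP//B3LYP-D3(BJ)/def2-SVP in the gas phase, in electronic energy, between the separate, relaxed molecules of the two sides.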